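`C=C[N:7]=[N+:1]=[N-:3].C/[CH:9]=[CH:8]/C1CCC1`

The ring to watch here has five atoms: N7, N1 and N3 from the azide, C9 and C8 from the alkene. The scheme as drawn is `C=C[N:7]=[N+:1]=[N-:3].C/[CH:9]=[CH:8]/C1CCC1>>C=C[N:7]1[N:1]=[N:3][C@@H:9](C)[C@@H:8]1C1CCC1`. The step drawn here, read from left to right, is a 1,3-dipolar cycloaddition of an azide to an alkene.

Take the left side. The azide is a chain of three nitrogens, N7, N1 and N3, drawn with a formal plus charge on N1 and a formal minus charge on N3. N7 carries a vinyl group, and that group appears unchanged on the right side. The alkene has a double bond between C8 and C9, drawn trans. C9 carries a methyl group, and C8 carries a cyclobutane, a four-membered ring that also appears unchanged on the right.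

Now the right side. The five atoms are closed into one ring, drawn with no formal charges, and N1 and N3 are joined by a double bond. C8 and C9 are ring carbons with one hydrogen each, and each is drawn with a set configuration. Two bonds form: N7-C8 and N3-C9. C8-C9 drops to a single bond. N7-N1 drops to a single bond as well. The substituted nitrogen N7 is therefore tied to the carbon with the cyclobutane, and the terminal nitrogen N3 to the carbon with the methyl group.

Two conventions come next. The setting, unless another is named: electronic energy, B3LYP-D3(BJ)/def2-SVP, the gas phase, with a barrier measured from the complex of the two partners. Bond orders are Wiberg bond orders in the IAO basis.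

The pairs to keep an eye on are N7 with C8 and N3 with C9. The point at 1% of the stretch of the path in which the bonds change has an electronic energy at B3LYP-D3(BJ)/def2-SVP in the gas phase of 10.3 kcal/mol above the complex of the two partners, with 2.54 Å for N7-C8 (bond order 0.05), 2.64 Å for N3-C9 (0.05).

Where does the transition state lie? 43% of the stretch of the path in which the bonds change lies before the transition state.

How high is it? The calculation gives a barrier of 18.6 kcal/mol at B3LYP-D3(BJ)/def2-SVP in the gas phase, in electronic energy, above the complex of the two partners. Right beside it stands a barrier of 23.8 kcal/mol at ωB97M-V/def2-TZVP//B3LYP-D3(BJ)/def2-SVP in the gas phase, in electronic energy, above the complex of the two partners.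

How far have the two forming bonds come at the transition state? Early or late is judged here by the bond orders: on average the two forming bonds have come 34% of their way at the transition state (early under 40%, late over 60%), which makes it early; the place on the way, in per cent of the stretch, is a second measure. The path runs in one stage.

Look again at N7-C8 and N3-C9. The point at 49% of the stretch of the path in which the bonds change has an electronic energy at B3LYP-D3(BJ)/def2-SVP in the gas phase of 18.2 kcal/mol above the complex of the two partners, with 2.15 Å for N7-C8 (bond order 0.35), 2.03 Å for N3-C9 (0.46).

The path goes on beyond the point at 49% of that stretch: the energy there is still 41.7 kcal/mol above the minimum at the product end of the path. The step has a reaction energy of -23.5 kcal/mol at B3LYP-D3(BJ)/def2-SVP in the gas phase, in electronic energy, between the minima at the two ends of the path.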